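Notes on this one: `[cH:7]1n(C(C)=O)c2[c:9]([c:4]1-[c:2]1[c:5]([CH3:3])[nH][nH][c:1]1=[O:6])[cH:8]c(OCCC)cc2`. Start at the propyl tail, which runs through an ether oxygen onto a benzene ring. That ring is fused to a five-membered ring whose nitrogen carries an acetyl group, and together they make an indole core. Walk on from that nitrogen along the five-membered ring: first C7, then C4, and from C4 the bond C4-C2 leads out to a second five-membered ring, where two adjacent nitrogens each carry a hydrogen. The source of geometries and energies is a neural network potential, OrbMol v2. The bond C4-C2 is the part that turns, and everything else rides along on one side or the other. What happens here is the passage of two linked aromatic rings through a common plane. Around C4-C2, C5 bears a methyl group, C1 bears a carbonyl oxygen, C9 belongs to a fused ring and C7 bears a hydrogen.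

To keep the labels straight: H8 sits on the benzene carbon bonded to C9, and that carbon's other neighbour holds the propoxy oxygen. H3 is one of the hydrogens of the methyl group. O6 is the oxygen on C1.

Questions before reading any values. Which atoms meet as the rings go through? How far does the twist travel? Which contact gets tightest? Does the bond C4-C2 stretch, and does the angle at C2 open up? What does the trip cost, and do the two ends sit at the same energy?

In the flat form C9 lines up with C1, and C7 with C5. The twist of one ring against the other goes from about 40° at the outset to 4° at the top and to about 40° at the finish. The dihedral angle C9-C4-C2-C5 is 175° at the top. Where C9 passes C1, the nearest approach is H8···O6 at 2.02 Å. Where C7 passes C5, the nearest approach is H7···H3 at 2.18 Å. C4-C2 runs from 1.46 Å through 1.47 Å at the top to 1.46 Å. The angle C4-C2-C1 is 125° at the outset, 128° at the top and 126° at the finish.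

On to the energies. Gas-phase electronic energy is meant, counted from the starting minimum. The passage takes a climb of 2.8 kcal/mol to the saddle point. The path was traced from one initial conformer. Counted from the start, the final form is 1.0 kcal/mol higher. The potential was built to copy ωB97M-V in def2-TZVPD. From the finish, the path faces a barrier of 1.8 kcal/mol for the way back. Only this passage was computed, not the one that brings C9 past C5.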